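A: Start at the reactant end of the path, before any bond has started to change, with the step as drawn: `N#CC[C:4](/[CH:6]=[CH:3]/COC[CH:1]=[CH2:2])=[CH2:8]>>N#CC[C:4]1=[CH:6][C@@H:3]2COC[C@@H:1]2[CH2:2][CH2:8]1`

B: What does the open chain hold?

A: C8 is double-bonded to C4, C4 is single-bonded to C6, and C6 is double-bonded to C3, which gives a run of four carbons with two double bonds. C4 also carries the cyanomethyl group. From C3 a tether runs through a methylene, an oxygen and a second methylene to C1, and C1 is double-bonded to the terminal carbon C2.

B: And the name of the step?

A: As drawn, from left to right, this step is an intramolecular Diels-Alder reaction.

B: What has to change in the drawing?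

A: Two bonds form, C3-C1 and C8-C2. C4-C8 drops to a single bond, and so do C3-C6 and C1-C2, while C6-C4 rises to a double bond.

B: Which rings come out of that?

A: The product `N#CCC1=C[C@@H]2COC[C@@H]2CC1` holds a six-membered carbon ring fused to a five-membered ring with the oxygen in it. The cyanomethyl group stays on the six-membered ring.

B: What footing do the numbers stand on?

A: What follows is electronic energy at B3LYP-D3(BJ)/def2-SVP in the gas phase, with each barrier counted from the minimum at the reactant end of the path, wherever nothing else is named. The bond orders are of Wiberg's kind, in the IAO basis.

B: Then take C3 and C1, and C8 and C2. How far apart are they near the opening of the stretch where the bonds change?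

A: Once 3% of the stretch of the path in which the bonds change lies behind, the electronic energy at B3LYP-D3(BJ)/def2-SVP in the gas phase has come to 8.0 kcal/mol above the minimum at the reactant end of the path; C3-C1 measures 2.68 Å (bond order 0.05), C8-C2 measures 2.71 Å (0.07).

B: Where does the transition state lie on the path that forms C3-C1 and C8-C2?

A: 44% of the stretch of the path in which the bonds change lies before the transition state.

B: How high is the barrier to forming C3-C1 and C8-C2?

A: The calculation finds a barrier that comes to 17.3 kcal/mol above the minimum at the reactant end of the path, in electronic energy at B3LYP-D3(BJ)/def2-SVP in the gas phase. Beside it stands a barrier that comes to 22.3 kcal/mol above the minimum at the reactant end of the path, in electronic energy at ωB97M-V/def2-TZVP//B3LYP-D3(BJ)/def2-SVP in the gas phase.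

B: How do we grade the transition state by the progress of C3-C1, C8-C2 and the other changing bonds?

A: Judged by how far the bond changes have come at the transition state, 34% on average (under 40% early, over 60% late), the transition state is early; the per cent of the stretch says where it lies on the way, which is another measure. At the saddle point the ring fusion at C3-C1 is cis. The path runs in one stage.

B: What do C3-C1 and C8-C2 measure on the product side of the transition state?

A: Once 76% of the stretch of the path in which the bonds change lies behind, the electronic energy at B3LYP-D3(BJ)/def2-SVP in the gas phase has come to 2.5 kcal/mol below the minimum at the reactant end of the path; C3-C1 measures 1.98 Å (bond order 0.75), C8-C2 measures 1.82 Å (0.86). The path goes on beyond the point at 76% of that stretch: the energy there is still 38.6 kcal/mol above the minimum at the product end of the path. The step has a -41.1 kcal/mol reaction energy between the minima at the two ends of the path, in electronic energy at B3LYP-D3(BJ)/def2-SVP in the gas phase.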